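`c1coc([C:5]2(c3ncco3)[N:3]=[N:1][CH2:9][S:2]2)n1`

Start with C5, the carbon that carries two oxazole rings, each joined to it through the ring carbon standing between the oxygen and the nitrogen of that oxazole. You can read those groups off the reaction as drawn: `c1coc([C:5]2(c3ncco3)[N:3]=[N:1][CH2:9][S:2]2)n1>>c1coc([C-:5](c2ncco2)[S+:2]=[CH2:9])n1.[N:3]#[N:1]`. As drawn, from left to right, this step is a loss of dinitrogen from a 2,5-dihydro-1,3,4-thiadiazole to a reactive thiocarbonyl ylide, which goes on to a thiirane in the Barton-Kellogg olefination.

What does the reactant have around those two groups? You are looking at a five-membered ring, and going round it you meet C5, N3, N1, C9 and S2, with S2 closing back onto C5. C5 carries no hydrogen: its four bonds go to N3, S2 and the two oxazole rings. C9 is a methylene carbon, with sulfur on one side and nitrogen on the other. N1 and N3 are joined by a double bond.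

Which bonds must change? Two bonds break, C9-N1 and N3-C5, and these are the two bonds that tie the nitrogen pair to the carbons of the ring. The N1-N3 bond is a double bond in the reactant and a triple bond in the dinitrogen on the right of the arrow.

And what is new in the other product? It has no ring apart from the two oxazoles, the rest is an open chain. C9-S2 rises to a double bond. S2 now bears a formal positive charge, and C5 bears a formal negative charge, in a molecule that is neutral overall.

Both barriers start from the reactant at its lowest located minimum; B3LYP-D3(BJ)/def2-SVP is the level of geometries, harmonic frequencies and energies alike; the gas is ideal, 1 atm, 298.15 K; in this class one molecule passes through the saddle point. A Gibbs free energy of activation adds to the electronic barrier the changes in zero-point energy, thermal enthalpy and, times minus the temperature, entropy. This step's barrier goes from 13.4 kcal/mol in electronic energy to 11.0 kcal/mol in free energy: by -2.4 kcal/mol. Taken alone the entropy term amounts to -0.5 kcal/mol; with one molecule, translation is kept and rotation nearly so, and what changes is vibration. 36 steps counted for the class: a median correction of -2.4 kcal/mol, four in five between -3.5 kcal/mol and -1.8 kcal/mol; this step's correction lies inside that range. The electronic barrier of a further step, lowered by 2.4 kcal/mol, estimates the barrier in free energy; the margin, 1.1 kcal/mol, was enough for at least four in five counted steps. Applied here the rule yields 11.0 kcal/mol, the calculation 11.0 kcal/mol; that leaves 0.0 kcal/mol, which is inside the margin.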